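`[CH:2]#[N+:8][O-:6].FC(F)(F)Oc1ccc([C:3]#[N:4])cc1`

On the reacting atoms as drawn, C2 carries one hydrogen and C3 carries a benzene ring, in `[CH:2]#[N+:8][O-:6].FC(F)(F)Oc1ccc([C:3]#[N:4])cc1>>FC(F)(F)Oc1ccc(-[c:3]2[o:6][n:8][cH:2][n:4]2)cc1`.

The step drawn here, read from left to right, is a 1,3-dipolar cycloaddition of a nitrile oxide to a nitrile.

What is the nitrile oxide? In `[CH:2]#[N+:8][O-:6]` three atoms stand in a chain: C2, N8 and O6. A triple bond joins C2 to N8, and a single bond joins N8 to O6. N8 bears a formal positive charge, O6 bears a formal negative charge, and the hydrogen on C2 is the molecule's one substituent.

What is the nitrile? In `FC(F)(F)Oc1ccc([C:3]#[N:4])cc1` the cyano group, C3 triple-bonded to N4, stands on a benzene ring, and N4 is the end of that group, bearing nothing further. Para to the cyano group the ring carries a trifluoromethoxy group: an oxygen joined to the ring and to a carbon with three fluorine atoms. None of the bonds of that group or of the ring is among those that change.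

Which atoms meet? The two ends of the chain meet the two ends of the cyano group: C2 forms a new bond to N4, and O6 forms a new bond to C3. Two bonds form, then: C2-N4 and O6-C3. The triple bond C2-N8 drops to a double bond, and the triple bond N4-C3 drops to a double bond.

What stands at the saddle point? There the reacting atoms C2, N8, O6, C3 and N4 form a ring of five atoms.

What is new in `FC(F)(F)Oc1ccc(-[c:3]2[n:4][cH:2][n:8][o:6]2)cc1`? It holds a five-membered ring closed by C2-N4 and O6-C3, in which O6 stays bonded to N8. C3 now bears the benzene ring, C2 keeps its hydrogen, and N8 and O6 carry no formal charge.

In this class two molecules meet at the saddle point; level, geometries and harmonic frequencies: B3LYP-D3(BJ)/def2-SVP, gas phase; both barriers count from the separated molecules. The energy that vibrations keep at absolute zero, the zero-point energy, differs between starting point and saddle point: that difference is added. 11.8 kcal/mol in electronic energy, 13.0 kcal/mol with zero-point energy: a correction of +1.2 kcal/mol. 56 reactions of the class are counted: their median correction is +0.7 kcal/mol, and four of five run from +0.4 kcal/mol to +1.2 kcal/mol. What to try on a further reaction of the class: add 0.7 kcal/mol, allow a margin of 0.5 kcal/mol; at least four cases in five stayed inside that. Here: 12.5 kcal/mol by the sum, 13.0 kcal/mol by the calculation: 0.5 kcal/mol apart, inside the margin.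

How often such an estimate holds was counted on some computed cases of the class; for further cases it may hold less often.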